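The forecaster thought the silicon on the carbonyl carbon was the atom to watch. I write the step down: `C[C:6](=[O:4])[SiH2:2]C1CCC1>>C[C:6][O:4][SiH2:2]C1CCC1`. The step drawn here, read from left to right, is a 1,2-shift of silicon from carbon to oxygen in an acylsilane.

I read the two sides. On the left, Si2 sits on C6 and O4 is double-bonded to C6. On the right, Si2 sits on O4. C6 keeps its methyl group and now carries two bonds only. The four-membered carbon ring is the same on both sides. One molecule goes in and one molecule comes out. So Si2-O4 forms, Si2-C6 breaks, and C6-O4 drops to a single bond. That much I can commit to from the drawing alone.

Now the forecaster's reasoning. The forecaster pictured silicon bridging C6 and O4 on its way across. It reasoned that the right side would be a carbene. The forecaster argued that a carbene would be far less stable than a carbonyl compound. It concluded that the step should be clearly endothermic. It inferred that the transition state would be late. The silicon-carbon bond should then be stretched well beyond its normal length. The silicon-oxygen bond should be close to its final value, though still longer. For the height, the forecaster reasoned from three costs: a strong silicon-carbon bond to break, a bridging geometry to reach, and a high-energy carbene at the end. The forecaster judged these costs together and named a figure for the barrier.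

I turn to the calculation. It locates a saddle point with a single imaginary frequency of 171i cm-1. The path runs in one stage.

I take the lengths one bond at a time. Start with the bond to C6. It stands at an Si2-C6 distance of 1.95 Å at the reactant end of the path, and the saddle point has an Si2-C6 distance of 2.07 Å at the transition state. The forecast of 2.25 Å for Si2-C6 is 0.18 Å longer than the calculated value.

Next, the bond to O4. The path ends with an Si2-O4 distance of 1.74 Å at the product end of the path, and the saddle point has an Si2-O4 distance of 1.84 Å at the transition state. The forecast of 1.98 Å for Si2-O4 is 0.14 Å longer than the calculated value and counts as a hit.

What moves in the imaginary mode? Of the stretching of the two forming and breaking bonds in the imaginary mode, Si2-C6 makes up 71%.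

Now the energies. Barriers are counted from the reactant at its lowest located minimum; unless something else is named they are given in electronic energy, in the gas phase, at ωB97M-V/def2-TZVP//B3LYP-D3(BJ)/def2-SVP. For the two sides, the calculation arrives at a reaction energy in electronic energy between the separate, relaxed molecules of the two sides at ωB97M-V/def2-TZVP//B3LYP-D3(BJ)/def2-SVP in the gas phase that comes to 26.9 kcal/mol.

Does a continuum medium move the climb? Going from the gas phase to the SMD (solvation model based on density) continuum model of acetonitrile at B3LYP-D3(BJ)/def2-SVP, in electronic energy, moves the barrier, counted from the reactant at its lowest located minimum, by 0.1 kcal/mol, which counts as about the same. Going from the gas phase to the SMD (solvation model based on density) continuum model of toluene at B3LYP-D3(BJ)/def2-SVP, in electronic energy, moves the barrier, counted from the reactant at its lowest located minimum, by 0.1 kcal/mol, which counts as about the same.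

Now the height itself, across the functionals. On the geometries optimised at B3LYP-D3(BJ)/def2-SVP, the saddle point's and those of the minima on both sides, the barrier in electronic energy above the reactant at its lowest located minimum in the gas phase comes to 36.5 kcal/mol at B3LYP-D3(BJ)/def2-SVP, 34.0 kcal/mol at B3LYP/6-31G(d), 33.1 kcal/mol at B3LYP-D3(BJ)/def2-TZVP, 32.4 kcal/mol at ωB97X-D/def2-TZVP and 29.3 kcal/mol at ωB97M-V/def2-TZVP. The blind forecast of 30.0 kcal/mol for the barrier in electronic energy above the reactant at its lowest located minimum at ωB97M-V/def2-TZVP//B3LYP-D3(BJ)/def2-SVP in the gas phase lies 0.7 kcal/mol over the calculated value and counts as a hit.

One question remains: what does the saddle point look like? The charges are IAO charges and the bond orders are of Wiberg's kind, in the IAO basis, at B3LYP-D3(BJ)/def2-SVP. The saddle point has an Si2-O4 bond order of 0.45 at the transition state, an Si2-C6 bond order of 0.46 and a C6-O4 bond order of 1.60.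

Charges next, each atom at both points. I set 0.68 e on Si2 at the reactant end of the path beside 0.93 e on Si2 at the transition state. Then I set -0.39 e on O4 at the reactant end of the path beside -0.45 e on O4 at the transition state. The carbon gets the same treatment: 0.15 e on C6 at the reactant end of the path beside 0.06 e on C6 at the transition state.

Now the position on the path, bond by bond. Si2-O4 has made 63% of its change in bond order. Si2-C6 has made 51% of its change in bond order. On average the two forming and breaking bonds stand at 57% of their change in bond order. The blind forecast that the transition state would be late does not hold: the saddle point is central.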